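Which bonds have to be made and broken in `[H]/N=C/[O:1][CH2:5][C:8]#[CH:9]>>[H]/N=C/[O:1][CH:9]=[C:8]=[CH2:5]`? O1-C9 forms and O1-C5 breaks. Sorted by what happens to the bonds, this step stands with steps that start from one molecule, from two public data sets, recomputed alike, in which likewise a carbon-oxygen bond forms, a carbon-oxygen bond breaks, a carbon-carbon single bond becomes a double bond and a carbon-carbon triple bond becomes a double bond. The sorting looks at the changing bonds and at which of them share an atom, at nothing beyond in the molecule; the members hold up to 8 non-hydrogen atoms.

What is the reactant? It is the propargyl ester of formimidic acid, an open chain with a terminal alkyne at one end. C9 is the terminal alkyne carbon and bears one hydrogen. C8 is the inner alkyne carbon and bears no hydrogen. C5 is a methylene carbon with two hydrogens, and it stands between C8 and O1. The other neighbour of O1 is an unlabelled carbon that bears one hydrogen and is doubly bonded to a nitrogen carrying a hydrogen of its own.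

What is new in the product? It is an allene: C5-C8 rises to a double bond and C8-C9 drops from a triple to a double bond. C9 now bears O1 and one hydrogen, C5 is a terminal methylene group, and C8 is the central allene carbon.

Which ring belongs to this step? At the saddle point the reacting atoms O1, C5, C8 and C9 form a ring of four atoms.

Barriers from the minimum at the reactant end of the path, in electronic energy, in the gas phase, on geometries optimised at B3LYP-D3(BJ)/def2-SVP. From M06-2X/def2-TZVP to ωB97M-V/def2-TZVP this step's barrier goes from 78.1 kcal/mol to 72.2 kcal/mol: by -5.9 kcal/mol. Eight of ten of the 34 steps of its class computed alike show a move between -6.0 kcal/mol and -4.7 kcal/mol, with a median of -5.3 kcal/mol: this step lies inside that span. Take the barrier at M06-2X/def2-TZVP of a next step computed alike and add the median of its class; the barrier at ωB97M-V/def2-TZVP should lie within 0.7 kcal/mol of that: it held in eight of ten or more of these steps. If nothing is added, this step's barrier at M06-2X/def2-TZVP is 5.9 kcal/mol off the one at ωB97M-V/def2-TZVP; with the median added the sum reads 72.8 kcal/mol and misses by 0.6 kcal/mol: within the allowance. This step is itself among the 34 steps counted.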